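I start with the drawing. `c1ccc(/[C:5]([CH3:9])=[CH:3]/[CH:6]=[O:2])nc1>>c1ccc([C:5](=[CH2:9])/[CH:3]=[CH:6]\[OH:2])nc1`

C5 carries two groups: the methyl carbon C9 and a six-membered ring with one nitrogen in it. C3 stands next to C5, and C3 is bonded to C6, the carbonyl carbon, which holds O2. The migrating atom is H9, and it begins on C9. In the product it sits on O2, so C9-H9 breaks and O2-H9 forms. I read the rest of the chain off the two sides. C9-C5 rises to a double bond and C5-C3 drops to a single bond. C3-C6 rises to a double bond and C6-O2 drops to a single bond.

The step drawn here, read from left to right, is a [1,5] sigmatropic shift of hydrogen from a methyl group, cis to the carbonyl group, to the oxygen of an enone or enal, giving a dienol.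

The saddle point and the minima on both sides were optimised at B3LYP-D3(BJ)/def2-SVP. Every other level is a single point on those geometries. Two questions are open. How high is the barrier at each level? Where does the product lie against the reactant?

I fix the convention now: energies are given in electronic energy at B3LYP-D3(BJ)/def2-SVP in the gas phase and a barrier is counted from the reactant at its lowest located minimum, unless something else is named. I begin at the geometry's own level, where the calculation arrives at a barrier that comes to 28.7 kcal/mol in electronic energy above the reactant at its lowest located minimum at B3LYP-D3(BJ)/def2-SVP in the gas phase. The next single point brings a barrier that comes to 32.2 kcal/mol in electronic energy above the reactant at its lowest located minimum at B3LYP-D3(BJ)/6-31G(d)//B3LYP-D3(BJ)/def2-SVP in the gas phase. I stay with that functional and change the basis set, which yields a barrier that comes to 29.1 kcal/mol in electronic energy above the reactant at its lowest located minimum at B3LYP-D3(BJ)/def2-TZVP//B3LYP-D3(BJ)/def2-SVP in the gas phase. Now I change the functional, and the computed result is a barrier that comes to 27.0 kcal/mol in electronic energy above the reactant at its lowest located minimum at PBE0-D3(BJ)/def2-SVP//B3LYP-D3(BJ)/def2-SVP in the gas phase. I finish the barriers with a barrier that comes to 26.8 kcal/mol in electronic energy above the reactant at its lowest located minimum at PBE0-D3(BJ)/def2-TZVP//B3LYP-D3(BJ)/def2-SVP in the gas phase.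

Now the product. The geometry's own level assigns this step a reaction energy of 3.8 kcal/mol in electronic energy between the reactant and the product, each at its lowest located minimum at B3LYP-D3(BJ)/def2-SVP in the gas phase. The next single point assigns it a reaction energy of 9.1 kcal/mol in electronic energy between the reactant and the product, each at its lowest located minimum at B3LYP-D3(BJ)/6-31G(d)//B3LYP-D3(BJ)/def2-SVP in the gas phase. With the other basis set I read a reaction energy of 4.0 kcal/mol in electronic energy between the reactant and the product, each at its lowest located minimum at B3LYP-D3(BJ)/def2-TZVP//B3LYP-D3(BJ)/def2-SVP in the gas phase. The other functional brings a reaction energy of 3.1 kcal/mol in electronic energy between the reactant and the product, each at its lowest located minimum at PBE0-D3(BJ)/def2-SVP//B3LYP-D3(BJ)/def2-SVP in the gas phase. The last single point brings a reaction energy of 3.2 kcal/mol in electronic energy between the reactant and the product, each at its lowest located minimum at PBE0-D3(BJ)/def2-TZVP//B3LYP-D3(BJ)/def2-SVP in the gas phase.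

I go back to the barrier and set each level against the geometry's own, keeping my order. I take the first pair: going from B3LYP-D3(BJ)/def2-SVP to B3LYP-D3(BJ)/6-31G(d)//B3LYP-D3(BJ)/def2-SVP, in electronic energy in the gas phase, raises the barrier, counted from the reactant at its lowest located minimum, by 3.5 kcal/mol. For the second pair, going from B3LYP-D3(BJ)/def2-SVP to B3LYP-D3(BJ)/def2-TZVP//B3LYP-D3(BJ)/def2-SVP, in electronic energy in the gas phase, moves the barrier, counted from the reactant at its lowest located minimum, by 0.4 kcal/mol: the two values count as about the same. I move on to the other functional, and here going from B3LYP-D3(BJ)/def2-SVP to PBE0-D3(BJ)/def2-SVP//B3LYP-D3(BJ)/def2-SVP, in electronic energy in the gas phase, lowers the barrier, counted from the reactant at its lowest located minimum, by 1.7 kcal/mol. One pair remains, and for it going from B3LYP-D3(BJ)/def2-SVP to PBE0-D3(BJ)/def2-TZVP//B3LYP-D3(BJ)/def2-SVP, in electronic energy in the gas phase, lowers the barrier, counted from the reactant at its lowest located minimum, by 1.9 kcal/mol.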